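How far along its path does the saddle point of this ring opening lie, and does that go with the other steps of its kind?

Let us start with the drawing and go through it atom by atom: `C[C@@H:2]1[O:5][CH:8]=[C:7]1c1ncco1>>C/[CH:2]=[C:7](/c1ncco1)[CH:8]=[O:5]`. On the left, C2 carries a methyl group and one hydrogen, and it is a stereocentre as drawn. Its ring neighbours are O5 and C7. O5 carries no substituent: it is a ring oxygen, bonded to C2 and to C8. C8 carries one hydrogen beside its two ring bonds. C7 carries no hydrogen. Its substituent is an oxazole ring, attached through the carbon that stands between that ring's nitrogen and its oxygen. The four atoms C2, O5, C8 and C7 make up a four-membered ring, with a double bond between C8 and C7. So the two groups to remember are these: the oxazole ring stands on C7 and the methyl group on C2.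

As drawn, from left to right, this step is a four-electron ring opening of a 2H-oxete.

Now read the right-hand structure with the same labels. C2 still carries its methyl group and its hydrogen, C7 still carries the oxazole ring, and C8 still carries its hydrogen. What has gone is the ring of four atoms. The product is an open-chain aldehyde, with C8 as the aldehyde carbon and O5 as its oxygen. C7 is joined to C8 by one bond and to C2 by two, and C2 is a stereocentre no longer. The oxazole ring has no labelled atoms, and it comes through the step as drawn on both sides.

Take the changes one at a time. O5-C2 breaks, and that is the one connection between atoms that is lost in this step. Every other pair of atoms bonded in the product is bonded in the reactant too, so no new connection appears. O5-C8 rises to a double bond. C7-C2 rises to a double bond. C8-C7 drops to a single bond. That makes four bonds that change, and they are the four bonds of the old ring. These are the bonds to keep an eye on along the path from reactant to product.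

A bond's progress is the share made of its change in Wiberg bond order from end to end of the path; the energies, electronic, in the gas phase, at B3LYP-D3(BJ)/def2-SVP, count from the minimum at the reactant end of the path. The barrier comes to 27.3 kcal/mol, the reaction energy to -24.1 kcal/mol. The saddle point has O5-C2 at 2.05 Å (bond order 0.46). At the saddle point the breaking bond has come 52% of its way; its class, 209 steps computed alike, has a median of 48%, with eight of ten from 45% to 57%: this step lies inside that span. Up to a reaction energy of -27.6 kcal/mol, their median, these steps make up the more downhill half, with saddle points at a median of 48%; the other half at 50%: in this class the two halves do not part clearly; this step is of the less downhill half. Three classes, computed alike and ordered by their median reaction energies, each with that median and, behind it, the median of how far the bonds have come at its saddle points: a Diels-Alder reaction, 3,848 steps: -34.9 kcal/mol, 35%; this step's class, 209 steps: -27.6 kcal/mol, 48%; a [1,5]-sigmatropic shift of a silyl group around a cyclopentadiene ring, 152 steps: +1.4 kcal/mol, 51%.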